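`CO[c:9]1[cH:1][cH:4]c(=O)o[cH:7]1.C[C:6]#[CH:2]>>CO[C:9]1=[CH:1][C@@H:4]2C(=O)O[C@H:7]1[CH:2]=[C:6]2C`

`CO[c:9]1[cH:1][cH:4]c(=O)o[cH:7]1.c1csc([C:6]#[CH:2])c1>>CO[C:9]1=[CH:1][C@H:4]2C(=O)O[C@@H:7]1[CH:2]=[C:6]2c1cccs1`

Taken from left to right as drawn, the one reaction is a Diels-Alder reaction of a 2-pyrone with an alkyne and so is the other.

Same in both reactions: the pyrone on the left-hand side, with its methoxy group on C9. Going round its ring: C9, C1, C4, the carbonyl carbon, the ring oxygen, C7, back to C9. Beside it stands a terminal alkyne, C6 triple-bonded to C2, with a hydrogen on C2. In the methyl member C6 carries a methyl group; in the 2-thienyl member C6 carries a 2-thienyl group, attached through the ring carbon next to sulfur. The right-hand side of each member is one molecule, a bridged bicyclic lactone. Two bonds form, the same in both members: C4-C6 and C7-C2. No bond is gone outright; the other changes are changes of order. Reading the pyrone with double bonds at C4-C1 and C9-C7, those two drop to single bonds, C1-C9 rises to a double bond, and C6-C2 drops from a triple to a double bond. Three two-atom bridges now link C4 and C7: the carbonyl carbon with the ring oxygen, C1 with C9, C6 with C2. The one group changed from member to member is the group on C6. On both sides it sits directly on an atom whose bonds change: on the alkyne carbon at the left, on the double-bonded ring carbon attached to C4 at the right.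

The four reaction energies are electronic energies, computed at B3LYP-D3(BJ)/def2-SVP; a reaction energy is, for both members, the difference between the separate, relaxed molecules of the two sides, left-hand side subtracted from right-hand side; the four numbers rest on the structures optimised in the gas phase; two reaction energies within 1.0 kcal/mol of each other are too close to call; otherwise the more negative one is named as the lower. In the gas phase the reaction energy of the methyl member is -42.0 kcal/mol and that of the 2-thienyl member -43.8 kcal/mol, so that the 2-thienyl member lies 1.8 kcal/mol lower. In a conductor-like polarizable continuum model of acetonitrile, -39.6 kcal/mol is computed as the reaction energy of the methyl member, -42.1 kcal/mol as that of the 2-thienyl member; the 2-thienyl member's reaction energy is the lower of the two, by 2.5 kcal/mol. The 2-thienyl member's reaction energy less the methyl member's equals the energy of an exchange on paper, in which the 2-thienyl member's reaction runs forwards and the methyl member's backwards. Putting the conductor-like model of acetonitrile in place of the gas phase shifts the methyl member's reaction energy by +2.4 kcal/mol and the 2-thienyl member's by +1.7 kcal/mol; with its sign, the difference is -1.8 kcal/mol before and -2.5 kcal/mol after the change, 0.7 kcal/mol apart. Within the class (533 counted pairs from 315 reactions), signs aside, the median is 2.0 kcal/mol for a reaction energy's shift and 0.5 kcal/mol for a difference's change, and 0.9 kcal/mol bounds the change in eight pairs out of ten; ranking is possible in the gas phase for 414 pairs: in the conductor-like model of acetonitrile the ranking comes out the same in 383, opposite in none, too close to call in 31; this pair was itself counted. For a pair of the class that was not counted, no correction is applied: the difference in the gas phase is taken over in the conductor-like model of acetonitrile, and eight times out of ten that misses by 0.9 kcal/mol or less; the lower member stays the lower in 383 of 414 pairs that can be ranked; for a single reaction energy the median shift is 2.0 kcal/mol, two times the difference's 0.5 kcal/mol or more; the counts compare one setting with the other and give no verdict on the continuum model. Carried over unchanged, this pair's difference would be off by 0.7 kcal/mol, within the 0.9 kcal/mol allowed; and the 2-thienyl member keeps the lower reaction energy from the gas phase to the conductor-like model of acetonitrile.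

How often such an estimate holds was counted on some computed cases of the class; for further cases it may hold less often.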